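`[CoH:4]<-1(<-[CH2:5]=[CH:3]1NC(N1[C@@H](CC(c2ccc(cc2)OC)=N1)c1cccs1)=S)(<-[C-]#[O+])(<-[C-]#[O+])<-[C-:2]#[O+]`

Carbon monoxide ligands, the hydrogen H4 and the alkene C3-C5 sit next to the metal Co4 in this step: `[CoH:4]<-1(<-[CH2:5]=[CH:3]1NC(N1[C@@H](CC(c2ccc(cc2)OC)=N1)c1cccs1)=S)(<-[C-]#[O+])(<-[C-]#[O+])<-[C-:2]#[O+]>>[Co:4](<-[C-]#[O+])(<-[C-:2]#[O+])([C@@H:3](NC(=S)N1[C@@H](CC(=N1)c1ccc(OC)cc1)c1sccc1)[CH3:5])<-[C-]#[O+]`. The change drawn is an insertion of an alkene into a cobalt-hydrogen bond that gives the branched alkyl. The ligands on Co4 at the start include three carbon monoxide ligands, and C2 is the carbon of one of them. The alkene is held side-on by Co4, and H4 is bonded to Co4 directly. Its carbon C3 carries the nitrogen of a thiourea group, and that thiourea ends in a pyrazoline ring bearing a thiophene and a methoxyphenyl group. In the end structure Co4 is bonded to C3 alone of the alkene carbons, and C5 has become a methyl group. C5-H4 forms while Co4-H4 and Co4-C5 turn into an agostic contact. The origin of both geometries and energies is a neural network potential named OrbMol v2; OrbMol v2 imitates ωB97M-V/def2-TZVPD, and a small network taught at this level on similar steps corrected both geometries and energies.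

The drawing leaves questions open. How does the alkene lie against the bond from Co4 to H4 as the step begins? Which ligand stands opposite H4, and does it stay there? Does H4 part from Co4 entirely once C5 has it? Which spin state holds, and how many arrangements and reactive groups were examined?

The complex was computed as a singlet at all three points. One arrangement of the ligands was computed. No other reactive group of the molecule was tried. The alkene starts turned across the bond from Co4 to H4 and has not fully lined up at the transition state. On Co4, C2 starts opposite H4, and at the end it stands beside H4.

The moving hydrogen comes next. C5-H4 is 1.60 Å at the saddle and 1.16 Å after the step. At the saddle point Co4-H4 measures 1.50 Å; it is 1.47 Å before the step and 1.76 Å after the step. The angle Co4-H4-C5 measures 85° at the transition state. At the end H4 and C5 are held by Co4 in an agostic contact, which the drawing does not show.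

The carbon framework and the ligand follow. Co4-C5 is 2.06 Å before the step, 2.09 Å at the saddle and 2.21 Å after the step. At the transition state Co4-C3 is 2.06 Å, after the step 1.97 Å. C3-C5 passes from 1.39 Å through 1.41 Å at the saddle point to 1.50 Å. Co4-C2 moves from 1.83 Å before the step to 1.80 Å in the transition state and to 1.79 Å after the step.

The energies come last. The measure is gas-phase electronic energy, from the first minimum. The path crosses a saddle point 9.6 kcal/mol above the start. The path started from one initial conformer. The end lies at 0.5 kcal/mol against the start, which counts as level. Zero-point energy is left out of the electronic energies, and a hydrogen moves in this step. Which carbon ends on cobalt was set by the drawing and not found by the calculation.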